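Student: In `O=[CH:7][CH:4]1C=C[C:8]1=[O:9]>>O=[CH:7][O:9][C:8]1=CC=[CH:4]1`, which has come furthest at the transition state, the bond breaking between the aldehyde carbon and the ring carbon that bears it, or the bond forming between that aldehyde carbon and the ketone oxygen?

Tutor: The reactant is a four-membered ring with a ketone, a carbon-carbon double bond and a formyl group on the carbon beside the ketone. In the product the formyl group sits on oxygen, as a formate ester of a ring with two double bonds. C7-O9 forms and C4-C7 breaks.

The Wiberg bond orders (IAO basis, at B3LYP-D3(BJ)/def2-SVP) of the bonds that change, each at the reactant end of the path, at the transition state and at the product end: C7-O9 0.01, 0.54, 1.00; C4-C7 0.99, 0.29, 0.02; C4-C8 0.86, 1.08, 1.85; C8-O9 1.90, 1.43, 1.05.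

At the formyl carbon C7, among the bonds that form or break the one furthest along at the transition state is C4-C7, which breaks, at 72% of its change in bond order; the one least far along is C7-O9, which forms, at 54%. C7 is the formyl carbon, C4 the ring carbon it leaves and O9 the ketone oxygen it joins. The transition state has a single imaginary frequency of 390i cm-1; of the stretching of the two forming and breaking bonds in that mode C7-O9 makes up the largest share, 65%.

Atom by atom, the IAO charge, at B3LYP-D3(BJ)/def2-SVP, in e at the reactant end of the path, the transition state, the product end: C7 0.26, 0.34, 0.41; C4 -0.22, -0.43, -0.26; C8 0.39, 0.40, 0.21; O9 -0.36, -0.32, -0.27.

C4 is the ring carbon next to the carbonyl carbon C8, and at the transition state C4 is more negative than at the reactant end of the path, by 0.21 e, and than at the product end, by 0.17 e. Summed without regard to sign, the charge on the labelled atoms is larger at the transition state than at either end of the path. Added up over the changing bonds that end at one atom, the Wiberg orders at the reactant end of the path, at the transition state and at the product end come to: C4 (C4-C7 and C4-C8): 1.85, 1.37, 1.87, lowest at the transition state. Where a labelled atom with two or more changing bonds is more negative at the transition state than at either end of the path, the sum of these bonds' orders is lowest at the transition state, by 0.10 or more against both ends, in 95 of every 100 such atoms in the steps computed for this set as this one was, neither lowest nor highest by that much in 5, and highest in 0; C4 belongs to the 95 with the lowest sum at the transition state.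

For the passage of the formyl group from carbon to oxygen, through a ring of four reacting atoms, the calculation gives a 78.8 kcal/mol barrier in electronic energy above the minimum at the reactant end of the path at ωB97M-V/def2-TZVP//B3LYP-D3(BJ)/def2-SVP in the gas phase.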